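Begin with what stays the same on both sides of the step: each atom keeps its neighbours, and the start and the end carry a single drawing. The step, each time, is a turn around the carbon-nitrogen bond in an N-aryl amide. Each molecule below has labels on the carbon and the nitrogen of its axis. Both geometries and energies are those of the neural network potential OrbMol v2.

Take `c12nc(c(nc1cc(cc2)[N+](=O)[O-])O)[C@H](C(=O)C(OC)=O)C(=[O:3])[C:5]([NH:6][c:1]1ccc(cc1)C(=O)N)=[O:4]`, compound P. C5 carries O4 and a neighbouring carbonyl carbon, the one bearing O3, and that carbon leads on to a stereocentre with a methyl ester chain and a quinoxaline ring. That ring holds a nitro group and a hydroxyl group. N6 carries H6 and C1 of a benzene ring, with a primary amide across the ring from C1. Which atom faces O4? The side of O4 of compound P is held by C1 at the start and by H6 at the end. N6-C1 of compound P turns as well on the way. What happens on the axis? C5-N6 of compound P is 1.34 Å at the start, 1.42 Å at the saddle point and 1.35 Å at the end. And where does H6 stand relative to O3? H6···O3 of compound P reads 2.9 Å at the transition state, against 2.2 Å at the start and 3.9 Å at the end.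

Now look at `C(C)(C)[C@H]([C:7](=[O:11])[NH:9][c:10]1ccc(F)cn1)c1ccc(Cl)cc1`, compound Q. C7 carries O11 and a stereocentre bearing an isopropyl group and a chlorophenyl ring. N9 carries H9 and C10 of a fluoropyridine ring, and C10 is bonded to the ring nitrogen. At the start C10 of compound Q stands on the side of O11, and at the end H9 does. N9-C10 of compound Q turns as well on the way. C7-N9 of compound Q reads 1.45 Å at the saddle point, against 1.37 Å at the start and 1.38 Å at the end.

Finally, you have `c1c(-c2ccc3c(n2)sc([C:12](=[O:15])[NH:13][c:16]2c(F)ccc(c2)F)c3N)ccc(c1)OC`, compound R. C12 carries O15 and a thiophene carbon bonded to sulfur, and the next carbon of that ring bears an amino group. The thiophene is fused to a pyridine ring with a methoxyphenyl group. N13 carries H13 and C16 of a difluorophenyl ring, with a fluorine on a carbon bonded to C16. C16 and H13 of compound R trade places: C16 is on the side of O15 at the start, H13 at the end. C12-N13 of compound R goes from 1.37 Å at the start to 1.45 Å at the saddle point and to 1.38 Å at the end. The molecules differ in more than the groups next to the axis.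

How do the barriers rank? The measure is gas-phase electronic energy, from the first minimum. First you read a climb of 22.6 kcal/mol to the saddle point for compound P. Then you meet a 17.3 kcal/mol barrier for compound Q. Last comes a climb of 11.5 kcal/mol to the saddle point for compound R. A single starting conformer stands behind each barrier. The end of compound P lies 6.7 kcal/mol above the start. Each molecule has one computed transition state here, and others may exist. The second minimum of compound Q sits 4.2 kcal/mol above the first. OrbMol v2 approximates ωB97M-V in def2-TZVPD. The step of compound R ends 5.2 kcal/mol above its start. From the lowest barrier to the highest the order is compound R, compound Q, compound P.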